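On seeing `Clc1ccc(-n2ncc3c2nc(n(c3=O)/N=C/c2cc([c:9]([cH:4][cH:8]2)O)OC)C)cc1.F[C:6](F)F>>c1(-n2c3nc(C)n(c(c3cn2)=O)/N=C/C2=CC(OC)=[C:9]([C@@H:4]([C:6](F)(F)F)[CH:8]2)O)ccc(Cl)cc1` the forecaster thought of the trifluoromethyl radical attacking ring carbon C4. As drawn, the step is an addition of a small carbon radical to a carbon of a six-membered aromatic ring. In the substrate, C4 carries a hydrogen and lies between C8 and C9. C9 bears the hydroxyl group, the ring carbon next to C9 bears the methoxy group, and the ring carbon next to C8 bears the imine side chain. The one new bond is C4-C6, which forms to the carbon of the radical. In the product, C4 carries the trifluoromethyl group and a hydrogen, and the structure as drawn puts the unpaired electron on C8. The ring bonds C8-C4 and C4-C9 each drop to a single bond in that drawing.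

The forecaster judged the radical to be highly reactive and electron-poor. It reasoned that such a radical would attack the ring with little resistance, even at the loss of the ring's aromatic character. The forecaster thought the hydroxyl and methoxy groups made the ring electron-rich. The hydroxyl group beside C4 should raise the electron density there. The polar match of radical and ring should lower the barrier further. Long-range attraction between the two molecules might offset part of the cost of disrupting the ring, yet the forecaster judged a positive barrier the likeliest. The new carbon-carbon bond was expected to be strong, and the step should be clearly exothermic. The forecaster reasoned that a ready attack and a strongly exothermic step should put the transition state early. The forecaster pictured the forming C4-C6 bond as long at that transition state.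

For the numbers that come next, gas-phase electronic energy is meant, counted from the separate molecules. The origin of both geometries and energies is OrbMol v2, a neural network potential. This step has a barrier that comes to 3.6 kcal/mol. The blind forecast of 2.5 kcal/mol for the barrier was 1.1 kcal/mol too low. The energy balance of the step is a reaction energy of -20.6 kcal/mol between the isolated, relaxed molecules of both sides. A single starting conformer lies behind the barrier.

Now the geometry of the ring around C4. In the reactant the two ring bonds show C8-C4 measuring 1.38 Å at the reactant end of the path and C4-C9 at 1.38 Å at the reactant end. The optimised transition state has C8-C4 measuring 1.41 Å at the saddle and C4-C9 at 1.41 Å in the transition structure. The product structure has C8-C4 at 1.50 Å at the product end, C4-C9 at 1.49 Å at the end of the path and C4-C6 at 1.54 Å at the product end. For the new bond, the saddle point shows C4-C6 measuring 2.17 Å in the transition structure. The forecast of 2.35 Å for C4-C6 was 0.18 Å too long. The potential imitates ωB97M-V with def2-TZVPD. One shift fitted to DFT on similar steps raised the energy of the separated reactants by four tenths of a kcal/mol.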